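Two molecules can join in two ways. One is `c1ccc([N-:6][N+:3]#[CH:4])cc1`, a three-atom chain in which C4 carries one hydrogen and is triple-bonded to N3, N3 is drawn with a plus sign, and N6 is drawn with a minus sign and bears the phenyl ring. The other is `N#CC[CH:8]=[CH2:9]`, whose terminal double bond runs between C8 and C9: C9 is a methylene end, and C8 carries the methylene group that leads to the cyano group. Both ends of the chain, C4 and N6, have to find a carbon of that double bond, and a five-membered ring then closes. Two pairings exist, and the paths take their names from the atom that bonds to the substituted carbon C8.

In the substituted carbon at nitrogen path, drawn as `c1ccc([N-:6][N+:3]#[CH:4])cc1.N#CC[CH:8]=[CH2:9]>>N#CC[C@@H:8]1[N:6](c2ccccc2)[N:3]=[CH:4][CH2:9]1`, C4-C9 forms and N6-C8 forms. C8, with its side chain, then stands in the ring directly beside N6, and the product is `N#CC[C@H]1CC=NN1c1ccccc1`. In the substituted carbon at carbon path, drawn as `c1ccc([N-:6][N+:3]#[CH:4])cc1.N#CC[CH:8]=[CH2:9]>>N#CC[C@H:8]1[CH:4]=[N:3][N:6](c2ccccc2)[CH2:9]1`, the pairing is the other one: C4-C8 forms and N6-C9 forms. Here C8 is bonded to C4, C9 is the ring methylene on N6, and the product is `N#CC[C@H:8]1[CH:4]=[N:3][N:6](c2ccccc2)[CH2:9]1`. On both paths C8-C9 drops to a single bond, and the link between C4 and N3, triple as drawn in the starting molecule, is double in each product.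

The fork leaves questions open. How long are the two new bonds at each transition state? How high does each barrier stand? And how do the two ring products compare in energy?

At each saddle point the reacting atoms form a ring of five atoms. For the pairing of C4 with C9 and N6 with C8, the optimised structure has C4-C9 at 2.27 Å and N6-C8 at 2.49 Å at the transition state of the substituted carbon at nitrogen path. For the other pairing, the optimised structure has C4-C8 at 2.30 Å and N6-C9 at 2.42 Å at the transition state of the substituted carbon at carbon path.

Now the heights. Unless something else is named, an energy here is an electronic energy at ωB97M-V/def2-TZVP on geometries from B3LYP-D3(BJ)/def2-SVP in the gas phase and a barrier is counted from the separated molecules. Both paths begin from the same two molecules, `C#[N+][N-]c1ccccc1` and `C=CCC#N`. Set side by side, going from the substituted carbon at carbon path to the substituted carbon at nitrogen path lowers the barrier in electronic energy above the separated molecules at ωB97M-V/def2-TZVP//B3LYP-D3(BJ)/def2-SVP in the gas phase by 1.2 kcal/mol, from 5.7 kcal/mol to 4.5 kcal/mol. With both barriers in place, the substituted carbon at nitrogen path is favoured over the substituted carbon at carbon path, of the paths computed. For the two ring products, the reaction energy in electronic energy between the separate, relaxed molecules of the two sides at ωB97M-V/def2-TZVP//B3LYP-D3(BJ)/def2-SVP in the gas phase on the substituted carbon at nitrogen path, -70.1 kcal/mol, is lower than that on the substituted carbon at carbon path, -68.1 kcal/mol.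

The two saddle points can now be compared atom by atom. The bond orders are of Wiberg's kind, in the IAO basis and the charges are IAO charges, at B3LYP-D3(BJ)/def2-SVP. The transition state is early in both paths. C4 takes a new carbon partner on both paths. The charge on C4 at the transition state of the substituted carbon at carbon path, -0.12 e, and that at the transition state of the substituted carbon at nitrogen path, -0.11 e, are about the same. On the carbons of the former double bond, one saddle point has -0.30 e on C9 at the transition state of the substituted carbon at nitrogen path and -0.12 e on C8. The other has -0.28 e on C9 at the transition state of the substituted carbon at carbon path and -0.14 e on C8. At N6, the atom that carries the phenyl ring, the two saddle points have -0.21 e on N6 at the transition state of the substituted carbon at nitrogen path and -0.19 e on N6 at the transition state of the substituted carbon at carbon path. For the same two saddle points, the barrier in electronic energy above the separated molecules at B3LYP-D3(BJ)/def2-SVP in the gas phase on the substituted carbon at carbon path, 2.4 kcal/mol, is higher than that on the substituted carbon at nitrogen path, 0.8 kcal/mol.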